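A: Here is the step as drawn: `c1ccccc1OCc1nn2[CH2:2]CC(C)(C)[C@H](c2c1)O.c1cccc2C(=O)[N:7](C(c12)=O)[O:5]>>c1(cc2[C@H](O)C(C)(C)C[CH:2]n2n1)COc1ccccc1.[OH:5][N:7]1C(c2ccccc2C1=O)=O`. The forecaster pictured the oxygen radical of the phthalimide oxyl attacking C2 beside the pyrazole nitrogen.

B: How is the step classed?

A: Read left to right, the step is a hydrogen atom transfer to the phthalimide N-oxyl radical.

B: And what did the forecaster have to go on?

A: The forecaster saw the drawings, the changing bonds, the method and what was asked, but no number.

B: What did it make of the new radical at C2?

A: The forecaster reasoned that the adjacent ring nitrogen should give it some stabilisation. It thought this nitrogen would be a weaker donor than an amine nitrogen, with its lone pair partly tied up in the pyrazole.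

B: What would that do to the bond at C2?

A: The forecaster judged that C2-H2 should be weakened only moderately. It expected that bond to remain somewhat stronger than the oxygen-hydrogen bond of the product.

B: And the barrier?

A: The forecaster inferred a slightly uphill step from that comparison. It reasoned that the weak binding of the two partners should add slightly to the barrier. The forecaster concluded with one figure for the climb.

B: What shape did it give the saddle point?

A: A slightly uphill step should bring the hydrogen well toward oxygen at the saddle point. The forecaster reasoned that oxygen-hydrogen bonds would be intrinsically shorter than carbon-hydrogen bonds. It expected H2-O5 to be the shorter of the two distances, with C2-H2 stretched.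

B: Now the calculation. On what footing do its energies stand?

A: Energies are gas-phase electronic energy, measured from the two partners' complex. Energies and structures were taken from OrbMol v2 (a neural network potential). The potential stands in for ωB97M-V with def2-TZVPD. Electronic energies were corrected by a small network taught on like steps at the potential's target DFT level.

B: How high is the climb?

A: The climb comes out as a 24.7 kcal/mol barrier. The blind forecast of 13.0 kcal/mol for the barrier ended up 11.7 kcal/mol too low. Just one starting conformer and arrangement of the partners was followed.

B: What happens in the oxyl itself, at the nitrogen-oxygen bond?

A: The optimised structures have N7-O5 measuring 1.25 Å at the path's reactant end, N7-O5 measuring 1.32 Å at the transition state and N7-O5 measuring 1.36 Å at the path's product end.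

B: Now the bond that breaks.

A: Here the calculation gives C2-H2 of length 1.09 Å at the start of the path and C2-H2 measuring 1.31 Å at the saddle. The forecast of 1.31 Å for C2-H2 came out right to the printed digit.

B: And the new bond to oxygen?

A: On that side the computed structures show H2-O5 at 0.99 Å at the product end of the path and H2-O5 measuring 1.23 Å at the saddle point. The guess of 1.21 Å for H2-O5 ended up 0.02 Å too short. Zero-point energy is missing from the electronic energies, and a hydrogen moves in this step. A hydrogen bond that is not drawn joins the former H2 to a ring nitrogen (two bonds from C2) at the end.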